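`COc1ccc([C:9](/[CH:5]=[CH:1]\[CH3:4])=[O:3])cc1>>COc1ccc(/[C:9](=[CH:5]/[CH:1]=[CH2:4])[OH:3])cc1`

`CCC[C:9](/[CH:5]=[CH:1]\[CH3:4])=[O:3]>>CCC/[C:9](=[CH:5]/[CH:1]=[CH2:4])[OH:3]`

The two reactions drawn here belong to one class: read from left to right, each is a [1,5] sigmatropic shift of hydrogen from a methyl group, cis to the carbonyl group, to the oxygen of an enone or enal, giving a dienol.

Both reactions run along the same chain of atoms: the methyl carbon C4, the two alkene carbons C1 and C5, the carbonyl carbon C9 and the carbonyl oxygen O3. In both, the bond H4-O3 forms and the bond H4-C4 breaks. One hydrogen passes from the methyl end of the chain to the oxygen at the other end. C4-C1 rises to a double bond, C1-C5 drops to a single bond, C5-C9 rises to a double bond and C9-O3 drops to a single bond.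

The 4-methoxyphenyl member starts from a ketone whose C9 carries a benzene ring, with a methoxy group on the ring carbon opposite C9. The propyl member starts from a ketone with a straight three-carbon chain on C9 in that place. That group on C9 is the one change between the two. C9 makes and breaks no bond to hydrogen, and it stands next to O3, the atom that takes up H4. Each product is a dienol: C4 is a methylene end, and C9 carries the hydroxyl group, built from O3 and the former H4, beside its ring or chain.

One set of geometries, from B3LYP-D3(BJ)/def2-SVP, serves both kinds of energy, and the harmonic frequencies come from there too; no lower barrier is named where the two lie within 1.0 kcal/mol; the level and the medium stay the same throughout: B3LYP-D3(BJ)/def2-SVP, in the gas phase; the zero of both barriers is the reactant at its lowest located minimum; 298.15 K and 1 atm, ideal gas, are the conditions of the free energies.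

The 4-methoxyphenyl member's barrier stands at 27.6 kcal/mol and the propyl member's at 29.1 kcal/mol in electronic energy: the 4-methoxyphenyl member has the lower barrier, by 1.5 kcal/mol.

The barriers in free energy are 26.5 kcal/mol for the 4-methoxyphenyl member and 27.6 kcal/mol for the propyl member; the gap is 1.1 kcal/mol, and the lower barrier is the 4-methoxyphenyl member's.

From electronic energy to free energy the 4-methoxyphenyl member's barrier moves by -1.1 kcal/mol and the propyl member's by -1.5 kcal/mol; the propyl member's barrier less the 4-methoxyphenyl member's makes a gap of +1.5 kcal/mol before the change and of +1.1 kcal/mol after, a move of 0.4 kcal/mol.

Over 148 counted pairs, made of 120 reactions of this class, barriers move by 1.6 kcal/mol in the median, gaps by 0.2 kcal/mol, each taken without its sign; in eight of ten pairs the gap moves by 0.4 kcal/mol at most; where the gap is called in electronic energy, in 54 pairs, the order holds in free energy in 45, turns in none and is too close to call in 9; this pair is one of those counted.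

Where a further pair of the class comes in, the gap in electronic energy carries over to free energy as it is, within 0.4 kcal/mol in eight cases of ten; a barrier by itself moves by 1.6 kcal/mol in the median, at least twice as far as a gap (0.2 kcal/mol); none of these numbers says how accurate the harmonic treatment is.

The gap of this pair moves by 0.4 kcal/mol, which lies within the 0.4 kcal/mol that covers eight cases of ten; the order of the two holds, with the 4-methoxyphenyl member the lower in electronic energy as in free energy.

How often such an estimate holds was counted on some computed cases of the class; for further cases it may hold less often.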